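The forecaster thought of dinitrogen on seeing `C[C@:1]12[C@H](CC#N)C[C@H:3]([N:8]=[N:7]1)[N:6]=[N:4]2>>C[C:1]1=[N:7][N:8]=[CH:3]C[C@H]1CC#N.[N:6]#[N:4]`. The step drawn here, read from left to right, is a retro-Diels-Alder loss of dinitrogen from the bicyclic adduct of an azine and an alkene. What does the drawing itself fix? C1 and C3 are bridgeheads. Two azo bridges span them, N4-N6 and N8-N7, and a saturated two-carbon bridge joins them as well. C1 carries a methyl group, and the carbon next to it carries the side chain with the cyano group. C3 carries a hydrogen. The drawn change is plain: C1-N4 breaks, N6-C3 breaks, and N4-N6 rises to a triple bond and leaves as dinitrogen. In the part that remains, C1-N7 rises to a double bond, C3-N8 rises to a double bond and N8-N7 drops to a single bond. The organic product `CC1=NN=CC[C@H]1CC#N` is a six-membered ring.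

What can be argued from these structures alone? The forecaster reasoned that dinitrogen would be an excellent leaving fragment and that the step would be strongly driven. It expected a low barrier and guessed a definite figure for it. The forecaster concluded that a step with such a driving force should have an early transition state. Both carbon-nitrogen bonds would then be stretched only modestly beyond their bonding distance. The forecaster judged that quaternary C1 would stabilise partial radical or cationic character a little better, and that C1-N4 should be stretched a bit more than N6-C3.

Each of these claims needs its own test, and the energy comes up for testing before anything else. Any energy needs a stated footing: what follows is enthalpy at ωB97M-V/def2-TZVP on geometries from B3LYP-D3(BJ)/def2-SVP in the gas phase wherever nothing else is named, with each barrier counted from the reactant at its lowest located minimum. What separates the two sides? The computed balance is a reaction energy in enthalpy between the separate, relaxed molecules of the two sides at ωB97M-V/def2-TZVP//B3LYP-D3(BJ)/def2-SVP in the gas phase that comes to -38.9 kcal/mol. And how high is the climb between them? The calculation gives a barrier in enthalpy above the reactant at its lowest located minimum at ωB97M-V/def2-TZVP//B3LYP-D3(BJ)/def2-SVP in the gas phase that comes to 11.2 kcal/mol. The blind forecast of 20.0 kcal/mol for the barrier in enthalpy above the reactant at its lowest located minimum at ωB97M-V/def2-TZVP//B3LYP-D3(BJ)/def2-SVP in the gas phase came out 8.8 kcal/mol too high.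

A barrier is worth trusting only if a true saddle point stands at its top. Is there one? The optimised structure has a single imaginary frequency of 531i cm-1. Which motions make up that mode? C1-N4 makes up 45% of the stretching of the two breaking bonds in the imaginary mode, and N6-C3 makes up 55% of the stretching of the two breaking bonds in the imaginary mode.

Now the geometry, one breaking bond at a time. For the methyl-bearing bridgehead, the computed path has C1-N4 at 1.49 Å at the reactant end of the path and C1-N4 at 1.83 Å at the transition state. The forecast of 2.10 Å for C1-N4 came out 0.27 Å too long. At the other bridgehead, the same path has N6-C3 at 1.47 Å at the reactant end of the path and N6-C3 at 1.81 Å at the transition state. The forecast of 2.02 Å for N6-C3 came out 0.21 Å too long.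

Distances alone leave a question open: how far has each bond come in electronic terms? Answering takes a scale: charges are IAO charges and bond orders are Wiberg bond orders in the IAO basis, at B3LYP-D3(BJ)/def2-SVP. The saddle point carries a C1-N4 bond order of 0.54 at the transition state and an N6-C3 bond order of 0.57. In the ring that remains, the structure has a C1-N7 bond order of 1.27, a C3-N8 bond order of 1.28 and an N8-N7 bond order of 1.54. The departing pair shows an N4-N6 bond order of 2.35.

Do the two breaking bonds move as one, or does one of them run on alone? Along the path the bonds change in one stage, and along the path C1-N4 and N6-C3 change together. The calculation also assigns a synchronicity of 0.98 at the transition state. C1-N4 and N6-C3 are about equally far along at the transition state. Bond by bond, C1-N4 stands at 44% of its change in bond order at the transition state, and N6-C3 stands at 42% of its change in bond order. On average the two breaking bonds stand at 43% of their change in bond order. One question remains, the place of the saddle point along the path: the blind forecast that the transition state would be early does not hold: the transition state is central.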